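Let us put on the board what the forecaster could see: the two reactants, `C[CH:2]=[CH2:5]` and `[H]/N=[C:8](/C)[NH2:7]`, the single product `[H]/N=[C:8](/C)[CH:2](C)[CH2:5][NH2:7]`, and the list of bonds that change. What it could not see is any number of the calculation. From the drawings alone we read this. C8 carries the amino nitrogen N7, a methyl group and the imine nitrogen. C2 is the inner alkene carbon with its methyl group, and C5 is the methylene end. Between the reactants and the product C8-C2 forms, N7-C5 forms and C8-N7 breaks. C2-C5 drops to a single bond. The four reacting atoms C8, C2, C5 and N7 make a ring of four at the saddle point.

Now the reasoning toward the guesses. The forecaster reasoned that the lone pair on the amino nitrogen is shared with the neighbouring imine unit, and that this would make the bond to be broken harder to cleave than an ordinary single bond. It reasoned that neither partner carries a strongly polarising group, so the three changes should happen within one four-membered arrangement. The forecaster concluded that the barrier should be very high, because the strong bond would have to be stretched before the new bonds could compensate. For the geometry it expected the breaking bond to be stretched a good deal. The new bond from nitrogen to the methylene end was expected to be rather long. The forecaster judged the overall reaction to be close to thermoneutral, so the transition state should sit centrally between the two sides.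

We turn to the geometry of the four-membered ring. The calculation gives 1.91 Å for C8-C2 and 1.92 Å for N7-C5 and 1.55 Å for C8-N7 at the transition state. To speak of how much each bond has changed we need a convention: the bond orders are of Wiberg's kind, in the IAO basis and the charges are IAO charges, at B3LYP-D3(BJ)/def2-SVP on the data set's geometries. On the two new bonds: C8-C2 has made 53% of its change in bond order at the transition state, and N7-C5 has made 49% of its change in bond order. On the bond from C8 to the amino nitrogen: C8-N7 has made 28% of its change in bond order. For the ring as a whole, on average the three forming and breaking bonds stand at 43% of their change in bond order.

Next we ask how high the saddle point stands, and for that we fix the bookkeeping: barriers are counted from the separate reactants, each as the data set optimised it on its own; unless something else is named they are given in electronic energy, in the gas phase, at B3LYP-D3/TZVP. The RGD1 data set reports no path followed from this saddle point at a DFT level; it assigned the saddle point to this reaction with a trained classifier; the energies, at B3LYP-D3/TZVP, are the set's own, and the bond orders and charges are ours, at B3LYP-D3(BJ)/def2-SVP on the set's geometries. For the forward direction the calculation gives a 66.1 kcal/mol barrier in electronic energy at B3LYP-D3/TZVP in the gas phase (above the separate reactants, each as the data set optimised it on its own). Between the two sides it gives a reaction energy of -9.1 kcal/mol in electronic energy at B3LYP-D3/TZVP in the gas phase (between the molecules of the two sides, each as the data set optimised it on its own). At this level the calculation puts the reaction further downhill than the forecaster's guess of close to thermoneutral. For the way back it gives a 75.2 kcal/mol reverse barrier in electronic energy at B3LYP-D3/TZVP in the gas phase (above the product as the data set optimised it on its own).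

Now we go through the items one by one. On the height: the blind forecast of 56.0 kcal/mol for the barrier in electronic energy at B3LYP-D3/TZVP in the gas phase (above the separate reactants, each as the data set optimised it on its own) came out 10.1 kcal/mol too low. On the new bond at nitrogen: the blind forecast of 2.05 Å for N7-C5 at the transition state came out 0.13 Å too long, which counts as a hit. On the bond that breaks: the forecast of 1.95 Å for C8-N7 came out 0.40 Å too long. On where the saddle point stands between the two sides: the blind forecast that the transition state would be central holds: the transition state is central.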